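Start with the drawing, and start at the carbonyl carbon: `c1cc([C:9](=[O:2])[SiH3:1])ccn1>>c1cc([C:9][O:2][SiH3:1])ccn1`. What sits on C9 in the reactant, `[O:2]=[C:9]([SiH3:1])c1ccncc1`? It has three neighbours: O2 through a double bond, Si1 through a single bond, and a pyridine ring through one of the ring carbons. As drawn, from left to right, this step is a 1,2-shift of silicon from carbon to oxygen in an acylsilane.

Now take those groups one at a time. What does Si1 carry besides C9? Three hydrogens, and nothing else, so you are looking at the plain silyl group, with no carbon substituent of its own. And O2? As drawn, it is bonded to C9 alone. Next, look at the ring on C9. It has six members, five carbons and one nitrogen, and the nitrogen stands para to the ring carbon that bears C9. That nitrogen carries no substituent, and you will find no formal charge anywhere in the drawing, on either side of the arrow.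

Which bonds change? Follow the silicon. Si1-C9 breaks, Si1-O2 forms, and C9-O2 drops to a single bond. What about the ring? Its bonds are drawn alike on both sides, and its link to C9 stays in place.

So what is new in the product, `[SiH3:1][O:2][C:9]c1ccncc1`? The silyl group stands on O2, and O2 now bridges Si1 and C9. C9 is a carbene carbon with two neighbours, O2 and the ring, and it bears no hydrogen.

Barriers from the reactant at its lowest located minimum, in electronic energy, in the gas phase, on geometries optimised at B3LYP-D3(BJ)/def2-SVP. Between B3LYP-D3(BJ)/def2-SVP and ωB97M-V/def2-TZVP this step's barrier moves by -6.7 kcal/mol: from 36.5 kcal/mol to 29.8 kcal/mol. In its class, 81 steps computed alike, the same change comes to -7.1 kcal/mol in the median and to between -7.7 kcal/mol and -6.7 kcal/mol in eight of ten: this step lies at the upper edge of that span. What to allow for on a next step of this class computed alike: 0.6 kcal/mol around the barrier at B3LYP-D3(BJ)/def2-SVP with the class's median added, as in eight of ten or more of these steps. On this step itself 36.5 kcal/mol with the median added gives 29.4 kcal/mol, 0.4 kcal/mol from the 29.8 kcal/mol at ωB97M-V/def2-TZVP: within that allowance; taken as it is, the barrier at B3LYP-D3(BJ)/def2-SVP misses that at ωB97M-V/def2-TZVP by 6.7 kcal/mol; this step is itself among the 81 steps counted.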